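`O=C[C:8]1=[C:5](Cl)[CH2:2][S:3](=O)(=O)[CH2:9]1`

The reactant is a five-membered cyclic sulfone. Its sulfur S3 is bonded to the methylene carbons C2 and C9 and carries two oxo groups. The aldehyde group stands on C8 and the chlorine on C5, and these two carbons share the ring double bond. The step is drawn as `O=C[C:8]1=[C:5](Cl)[CH2:2][S:3](=O)(=O)[CH2:9]1>>O=C[C:8]([C:5](Cl)=[CH2:2])=[CH2:9].O=[S:3]=O`. The step drawn here, read from left to right, is a cheletropic loss of sulfur dioxide from a 3-sulfolene to a diene. C2-S3 and C9-S3 break, C5-C8 drops to a single bond, and C2-C5 and C8-C9 each rise to a double bond.

The forecaster reasoned that the two carbon-sulfur bonds would have to weaken considerably before the conjugation of the developing diene paid anything back. The forecaster expected only a slight effect from the aldehyde group and the chlorine, because neither would stand on a carbon that breaks away from sulfur. It expected both to give a small extra stabilization to the developing diene. The forecaster thought that the aldehyde group would also accept a little electron density from the stretching carbon-sulfur bonds. For the overall energy, the forecaster reasoned that trading two carbon-sulfur bonds for two carbon-carbon pi bonds and a very stable sulfur dioxide molecule would cost energy. The forecaster thought that opening the ring and gaining conjugation in the diene would bring that cost down somewhat, with help from the aldehyde group and the chlorine.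

For the numbers, the level is ωB97M-V/def2-TZVP//B3LYP-D3(BJ)/def2-SVP in the gas phase and the energies are given in electronic energy, unless something else is named; a barrier is counted from the reactant at its lowest located minimum. The calculation finds a barrier in electronic energy above the reactant at its lowest located minimum at ωB97M-V/def2-TZVP//B3LYP-D3(BJ)/def2-SVP in the gas phase that comes to 35.5 kcal/mol. The blind forecast of 36.0 kcal/mol for the barrier in electronic energy above the reactant at its lowest located minimum at ωB97M-V/def2-TZVP//B3LYP-D3(BJ)/def2-SVP in the gas phase was 0.5 kcal/mol too high, which counts as a hit. The reactant end of the path is a starting point of its own, and from it the count yields a barrier in electronic energy above the minimum at the reactant end of the path at ωB97M-V/def2-TZVP//B3LYP-D3(BJ)/def2-SVP in the gas phase that comes to 35.5 kcal/mol.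

The geometries stay fixed as the method varies, and the barrier in electronic energy above the reactant at its lowest located minimum in the gas phase, always with the saddle point and the minima on both sides as optimised at B3LYP-D3(BJ)/def2-SVP, comes to 21.5 kcal/mol at B3LYP-D3(BJ)/def2-SVP, 29.8 kcal/mol at M06-2X/6-311+G(d,p), 31.5 kcal/mol at M06-2X/6-31G(d), 36.4 kcal/mol at ωB97X-D/def2-TZVP and 35.5 kcal/mol at ωB97M-V/def2-TZVP. Each shift can also be stated on its own. Set against B3LYP-D3(BJ)/def2-SVP, M06-2X/6-311+G(d,p)//B3LYP-D3(BJ)/def2-SVP raises the barrier, counted from the reactant at its lowest located minimum, by 8.3 kcal/mol, both in electronic energy in the gas phase. Likewise, set against B3LYP-D3(BJ)/def2-SVP, M06-2X/6-31G(d)//B3LYP-D3(BJ)/def2-SVP raises the barrier, counted from the reactant at its lowest located minimum, by 10.0 kcal/mol, both in electronic energy in the gas phase. In the same way, set against B3LYP-D3(BJ)/def2-SVP, ωB97X-D/def2-TZVP//B3LYP-D3(BJ)/def2-SVP raises the barrier, counted from the reactant at its lowest located minimum, by 14.9 kcal/mol, both in electronic energy in the gas phase.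

The step ends with a 15.6 kcal/mol reaction energy in electronic energy between the minima at the two ends of the path at ωB97M-V/def2-TZVP//B3LYP-D3(BJ)/def2-SVP in the gas phase. It also shows a 3.8 kcal/mol reaction energy in electronic energy between the minima at the two ends of the path at B3LYP-D3(BJ)/def2-SVP in the gas phase. Its two sides have a 16.5 kcal/mol reaction energy in electronic energy between the separate, relaxed molecules of the two sides at ωB97M-V/def2-TZVP//B3LYP-D3(BJ)/def2-SVP in the gas phase. The blind forecast of 15.0 kcal/mol for the reaction energy in electronic energy between the separate, relaxed molecules of the two sides at ωB97M-V/def2-TZVP//B3LYP-D3(BJ)/def2-SVP in the gas phase was 1.5 kcal/mol too low, which counts as a hit.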